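`CCC(=O)[C:3]1=[CH:6][CH2:7][S:9](=O)(=O)[CH2:4][CH:5]=[C:1]1C`

Which groups sit at the atoms that react? S9 carries two oxygen atoms and is bonded to two ring methylene groups, C4 and C7. C5 and C6, the ring carbons next to those methylene groups, each hold one hydrogen atom. C1, next to C5, bears a methyl group. C3, next to C6, bears a propanoyl group, whose carbonyl carbon is bonded directly to the ring. The ring of the reactant counts seven atoms.

One molecule stands on the left of the arrow and two on the right: `CCC(=O)[C:3]1=[CH:6][CH2:7][S:9](=O)(=O)[CH2:4][CH:5]=[C:1]1C>>CCC(=O)/[C:3]([CH:6]=[CH2:7])=[C:1](\C)[CH:5]=[CH2:4].O=[S:9]=O`

The step drawn here, read from left to right, is a cheletropic loss of sulfur dioxide from a 2,7-dihydrothiepine 1,1-dioxide to a hexa-1,3,5-triene whose middle double bond is cis along the chain.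

In the triene that forms, the chain runs cis through the middle double bond, so the two other groups on that bond, one of them a methyl group, stand cis to each other; whether the bond is labelled E or Z depends only on the priority ranks of its groups.

Which bonds are gone on the product side? C7-S9 breaks and C4-S9 breaks, and these are the two bonds that hold S9 in the ring. No new pair of atoms is joined.

Where do the double bonds stand on each side? C6-C3 drops to a single bond, and C1-C5 drops to a single bond. C7-C6 rises to a double bond, C3-C1 rises to a double bond, and C5-C4 rises to a double bond.

What are the two molecules on the right? One is sulfur dioxide, made up of S9 and its two oxygen atoms. The other is the open carbon chain C7, C6, C3, C1, C5, C4, with methylene ends at C7 and C4.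

Throughout this class one molecule becomes two; the two reaction energies told here are taken between the separate, relaxed molecules of the two sides, as the product side's energy less the reactant side's; geometries, harmonic frequencies and energies are all computed at B3LYP-D3(BJ)/def2-SVP in the gas phase; 298.15 K, every species an ideal gas at 1 atm.

The electronic reaction energy of this step, 17.8 kcal/mol, becomes -0.7 kcal/mol in free energy: the correction amounts to -18.5 kcal/mol.

-15.5 kcal/mol is the entropy term by itself: splitting one molecule into two trades vibration for translation and rotation; the remaining -3.0 kcal/mol of the correction comes from zero-point energy and thermal enthalpy.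

Across all classes, over 8,144 computed steps in which one molecule becomes two (none larger than 24 non-hydrogen atoms), -15.1 kcal/mol is the median correction, and from -17.1 kcal/mol to -13.3 kcal/mol lie four in five; for a similar step of a class not counted here: take 15.1 kcal/mol off its electronic reaction energy; margin 2.0 kcal/mol. That margin comes from the steps counted, most of which lose a small molecule, and does not hold for every class: many steps that split a molecule take off about 18 kcal/mol.

In this one class 137 steps are counted: median correction -18.0 kcal/mol, four fifths of them between -18.7 kcal/mol and -17.6 kcal/mol; the step told here stands inside that range.

The finer rule puts the reaction energy in free energy of a further step of the class at its electronic reaction energy less 18.0 kcal/mol, margin 0.7 kcal/mol, as far as that range reaches from the median; what the margin covers is the correction's spread, not the error of a reaction energy.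

On this step, by the count of molecules alone, 17.8 kcal/mol less 15.1 kcal/mol gives 2.7 kcal/mol, 3.4 kcal/mol from the computed -0.7 kcal/mol: outside the count's margin of 2.0 kcal/mol.

The class's rule yields 17.8 kcal/mol less 18.0 kcal/mol, that is -0.2 kcal/mol, and leaves 0.5 kcal/mol to the computed -0.7 kcal/mol: inside the class's margin of 0.7 kcal/mol; here the class's rule comes nearer. This step's electronic reaction energy is better taken from ωB97M-V/def2-TZVP, which on the same geometries gives +24.6 kcal/mol. In free energy that makes +6.1 kcal/mol, which is uphill, not downhill.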